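`C/[N:6]=[CH:7]/[CH:9]=[C:5](/c1ccc(F)cc1)[O:2][C:1](C)=O`

Bonds to make and break: N6-C1 has to form and O2-C1 has to break, in `C/[N:6]=[CH:7]/[CH:9]=[C:5](/c1ccc(F)cc1)[O:2][C:1](C)=O>>C[N:6](/[CH:7]=[CH:9]\[C:5](c1ccc(F)cc1)=[O:2])[C:1](C)=O`.

Left side, reading along the chain. N6 carries a methyl group and is doubly bonded to C7. C7 is singly bonded to C9, and C9 is doubly bonded to C5. C5 carries a para-fluorophenyl group and O2. O2 is the ester oxygen: it links C5 to C1, and C1 is the carbonyl carbon of an acetyl group, with its methyl group and its own oxygen. C7 and C9 each carry one hydrogen, and neither hydrogen moves.

Right side. The acetyl group now stands on N6, and C1 keeps its methyl group and its carbonyl oxygen. N6 is now an amide nitrogen with three carbon neighbours: the methyl carbon, C7 and C1. O2 is a ketone oxygen on C5, next to the para-fluorophenyl group.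

So the step is a transfer of the acetyl group from O2 to N6, the two ends of the chain O2, C5, C9, C7, N6. Nothing else changes its neighbours, but the double bonds move along that chain. The bookkeeping: C7-C9 rises to a double bond and C5-O2 rises to a double bond, while N6-C7 drops to a single bond and C9-C5 drops to a single bond. All of this belongs to the same step: one bond forms, one breaks, four change order.

Drawn stereo, for later: in the reactant O2 and C7 stand on the same side of the C9-C5 double bond. In the product N6 and C5 stand on the same side of the C7-C9 double bond. The methyl group on N6 and the para-fluorophenyl group on C5 take no part, as no bond to them changes.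

Next question: how high is the barrier for this acetyl transfer?

Each number in a solvent rests on single points at the gas-phase geometries, in electronic energy at B3LYP-D3(BJ)/def2-SVP, and is set against the gas phase; the barrier is counted from the minimum at the reactant end of the path; up to 0.5 kcal/mol counts as about the same.

For the transfer from O2 to N6 the calculation gives a barrier of 6.9 kcal/mol in the gas phase.

For acetonitrile, the conductor-like model lowers the barrier by 1.8 kcal/mol; SMD lowers it by 1.9 kcal/mol.

For toluene, the conductor-like model lowers the barrier by 1.0 kcal/mol; SMD lowers it by 1.2 kcal/mol.

Of the two solvents in the conductor-like model, acetonitrile gives the lower barrier, by 0.8 kcal/mol.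

Charges are IAO charges.

The labelled atoms as drawn are the nitrogen N6, the chain carbons C7, C9 and C5, the oxygen O2 and the acetyl carbon C1: at them N6-C1 forms, O2-C1 breaks, C7-C9 and C5-O2 rise to double bonds, and N6-C7 and C9-C5 drop to single bonds.

The labelled atoms bear about as much charge, whatever its sign, at the transition state as at the reactant end of the path.

Of every 100 steps computed alike whose labelled atoms bear about as much charge, signs aside, at the transition state, acetonitrile in the conductor-like model lowers the barrier in 46, leaves it about the same in 36 and raises it in 18: this step is one of the 46 with the lower barrier; in SMD acetonitrile lowers this step's barrier.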